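Reading `CC(C)[C:5]1=[C:2](C)[C@@H:1]2CC[C@H:7]1[C:6]2=[O:3]>>CC(C)[C:5]1=[CH:7]CC[CH:1]=[C:2]1C.[C-:6]#[O+:3]` from the left, an isopropyl group sits on C5 and a methyl group on C2, and these two carbons share the only carbon-carbon double bond of the ketone. The step drawn here, read from left to right, is a cheletropic loss of carbon monoxide from a cyclic ketone to a diene. C5 and C2 are each bonded to one of the two carbons that carry the carbonyl group: C5 to C7 and C2 to C1. C1 and C7 each bear one hydrogen and one methylene group, and the two methylene groups are bonded to each other. The carbonyl carbon C6 is bonded to C1, C7 and O3, and it bears no hydrogen. C1 and C7 are the two stereocentres as drawn. The carbons C1, C2, C5 and C7 and the two methylene carbons make up a six-membered ring, and C6 spans that ring between C1 and C7 as a bridge of a single atom. Each of the two other rings through C6 is five-membered: one runs through C2 and C5, the other through the two methylene carbons. Two single bonds break, C7-C6 and C1-C6, and the bridge leaves as carbon monoxide. The ketone has a carbon-oxygen double bond; in carbon monoxide C6-O3 is drawn as a triple bond, with a formal negative charge on C6 and a formal positive charge on O3. Within the six-membered ring, C7-C5 rises to a double bond, C2-C1 rises to a double bond, and C5-C2 drops to a single bond. The six-membered ring alone makes up the diene, and C1 and C7 are now doubly bonded carbons that each bear one hydrogen. Gas phase, electronic energies, barriers from the reactant at its lowest located minimum; the geometries come from B3LYP-D3(BJ)/def2-SVP. 36.8 kcal/mol at B3LYP-D3(BJ)/def2-SVP, 34.3 kcal/mol at B3LYP-D3(BJ)/def2-TZVP: this step's barrier moves by -2.5 kcal/mol between the two. Among the 378 steps of its class computed alike the median move is -3.5 kcal/mol; between -4.0 kcal/mol and -2.7 kcal/mol lie eight of ten: this step lies over the upper end of that span. In eight of ten or more of these steps the class's median, added to the barrier at B3LYP-D3(BJ)/def2-SVP, gave the barrier at B3LYP-D3(BJ)/def2-TZVP to within 0.8 kcal/mol: on a next step of the class computed alike allow for that much. This step's own sum, 33.3 kcal/mol, misses its barrier at B3LYP-D3(BJ)/def2-TZVP by 1.0 kcal/mol: more than the allowance.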